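Start with what the drawing shows and take nothing else on trust. In `Clc1cccc([C:8]#[N+:5][O-:9])c1` the carbon C8 carries a chlorophenyl ring and is triply bonded to N5, which bears a positive formal charge and holds the negatively charged O9. In `COC(=O)[C:2]#[C:6]C(F)(F)F` the alkyne carbon C2 carries the methyl ester group and C6 carries the trifluoromethyl group. The product `COC(=O)[c:2]1[o:9][n:5][c:8](-c2cccc(Cl)c2)[c:6]1C(F)(F)F` is a five-membered ring. To reach it, C8-C6 forms and O9-C2 forms, so the trifluoromethyl group ends up beside the aryl-bearing carbon and the ester group beside the ring oxygen. At the saddle point the reacting atoms form a ring of five atoms.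

What has to be fixed before any energy means something? The convention: the level is B3LYP-D3(BJ)/def2-SVP in the gas phase and the energies are given in electronic energy, unless something else is named; a barrier is counted from the separated molecules. The saddle point and the minima on both sides were optimised there; every other level named below is a single point on those structures.

How high is the climb at the geometry's own level? The optimised structures yield a barrier of 5.4 kcal/mol in electronic energy above the separated molecules at B3LYP-D3(BJ)/def2-SVP in the gas phase.

What does each of the other levels say of the same step? One of them returns a barrier of 11.9 kcal/mol in electronic energy above the separated molecules at B3LYP/6-31G(d)//B3LYP-D3(BJ)/def2-SVP in the gas phase. Next stands a barrier of 5.8 kcal/mol in electronic energy above the separated molecules at PBE0-D3(BJ)/def2-SVP//B3LYP-D3(BJ)/def2-SVP in the gas phase. Then comes a barrier of 9.1 kcal/mol in electronic energy above the separated molecules at ωB97X-D/def2-SVP//B3LYP-D3(BJ)/def2-SVP in the gas phase. Its partner with the other basis set has a barrier of 12.9 kcal/mol in electronic energy above the separated molecules at ωB97X-D/def2-TZVP//B3LYP-D3(BJ)/def2-SVP in the gas phase. The remaining level puts the step at a barrier of 9.4 kcal/mol in electronic energy above the separated molecules at ωB97M-V/def2-TZVP//B3LYP-D3(BJ)/def2-SVP in the gas phase.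

How does the product side stand against the reactants? The calculation finds a reaction energy of -83.9 kcal/mol in electronic energy between the separate, relaxed molecules of the two sides at B3LYP-D3(BJ)/def2-SVP in the gas phase. Beside it stands a reaction energy of -87.8 kcal/mol in electronic energy between the separate, relaxed molecules of the two sides at ωB97M-V/def2-TZVP//B3LYP-D3(BJ)/def2-SVP in the gas phase.

Now the sceptic's real question: by how much does the barrier differ against the geometry's own level, taken in the same order? To begin, in electronic energy in the gas phase, the change from B3LYP-D3(BJ)/def2-SVP to B3LYP/6-31G(d)//B3LYP-D3(BJ)/def2-SVP raises the barrier, counted from the separated molecules, by 6.6 kcal/mol. Then, in electronic energy in the gas phase, the change from B3LYP-D3(BJ)/def2-SVP to PBE0-D3(BJ)/def2-SVP//B3LYP-D3(BJ)/def2-SVP moves the barrier, counted from the separated molecules, by 0.4 kcal/mol, which counts as about the same. Further, in electronic energy in the gas phase, the change from B3LYP-D3(BJ)/def2-SVP to ωB97X-D/def2-SVP//B3LYP-D3(BJ)/def2-SVP raises the barrier, counted from the separated molecules, by 3.7 kcal/mol. With the other basis set, in electronic energy in the gas phase, the change from B3LYP-D3(BJ)/def2-SVP to ωB97X-D/def2-TZVP//B3LYP-D3(BJ)/def2-SVP raises the barrier, counted from the separated molecules, by 7.5 kcal/mol. Finally, in electronic energy in the gas phase, the change from B3LYP-D3(BJ)/def2-SVP to ωB97M-V/def2-TZVP//B3LYP-D3(BJ)/def2-SVP raises the barrier, counted from the separated molecules, by 4.1 kcal/mol.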